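The forecaster had before it the drawn structures, the list of bonds that change, and the method and medium of the calculation; it had no geometry, no energy and no bond order. What the drawings show is this. The reactant `[CH3:6][N:8]1[CH2:3]C1(C)C` is a three-membered ring of one nitrogen and two carbons. N8 bears a methyl group, whose carbon is C6. One ring carbon bears two methyl groups, and the other ring carbon is C3. In the step `CC1(C)[N:8]([CH3:6])[CH2:3]1>>CC1(C)[N+:8]([CH2-:6])=[CH:3]1.[H][H]` the C6-H6 bond breaks, the C3-H3 bond breaks, and a new bond H6-H3 forms, so that dihydrogen leaves. The organic product `[CH2-:6][N+:8]1=[CH:3]C1(C)C` is drawn with a positive formal charge on N8 and a negative formal charge on C6. The reacting atoms H6, C6, N8, C3 and H3 form a ring of five atoms at the transition state.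

From these drawings the forecaster reasoned toward a position of the transition state. It reasoned that two bonds from carbon to hydrogen are given up for one bond between the hydrogens. It thought that the separated charges of the product would bring no strong compensating bond. The product should therefore lie high above the reactant, and the transition state was expected to be late. The forecaster pictured both breaking bonds as stretched at the saddle point. Of the two, C3-H3 was expected to be the longer one. The forecaster argued that C3 must flatten and that H3 would depart with hydride-like character toward H6. The forecaster held that C6 could keep its hydrogen somewhat more tightly, so that C6-H6 should be a little shorter. For the barrier, the forecaster judged eliminations of dihydrogen of this kind to be among the costliest closed-shell unimolecular processes. It expected the separation of charge to add a further penalty.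

The geometry comes before the energies. At the start the calculation gives C6-H6 measuring 1.11 Å at the reactant end of the path and C3-H3 measuring 1.10 Å. At the saddle point it gives lengths of 0.91 Å for H6-H3 and 1.89 Å for C6-H6 and 1.70 Å for C3-H3 at the transition state. Of the two breaking bonds, C6-H6 at the transition state, 1.89 Å, is longer than C3-H3, 1.70 Å. The dihydrogen that departs ends with H6-H3 measuring 0.77 Å at the product end of the path.

How far each bond has changed is a question for the bond orders; charges are IAO charges and bond orders are Wiberg bond orders in the IAO basis, at B3LYP-D3(BJ)/def2-SVP. According to the calculation, C6-H6 has covered 73% of the way to its product bond order at the transition state, and C3-H3 has covered 69% of the way to its product bond order. For the new bond, H6-H3 has covered 67% of the way to its product bond order. The calculation finds that C6-H6 and C3-H3 are about equally far along at the transition state, and that C3-H3 and H6-H3 are about equally far along at the transition state. Over the whole set, the three forming and breaking bonds have made 70% of their change in bond order on average at the transition state. The link between the methyl carbon and nitrogen shows a C6-N8 bond order of 1.38. As to the course of the reaction, the path runs in one stage.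

The charges speak to the character of the two hydrogens. For H6 the calculation gives a charge of 0.09 e on H6 at the reactant end of the path and then a charge of -0.08 e on H6 at the transition state. For H3 it gives a charge of 0.11 e on H3 at the reactant end of the path and then a charge of 0.00 e on H3 at the transition state. The guess that H3 would be the hydride-like hydrogen does not hold: H6 is the more negative one at the transition state. The two carbons carry a charge of -0.25 e on C6 and a charge of -0.19 e on C3.

Now the energies, with the convention stated once: what follows is electronic energy at M06-2X/def2-TZVP on geometries from B3LYP-D3(BJ)/def2-SVP in the gas phase wherever nothing else is named, with each barrier counted from the minimum at the reactant end of the path. For the climb the calculation gives a barrier of 89.5 kcal/mol in electronic energy above the minimum at the reactant end of the path at M06-2X/def2-TZVP//B3LYP-D3(BJ)/def2-SVP in the gas phase. For the step as a whole it gives a reaction energy of 73.1 kcal/mol in electronic energy between the minima at the two ends of the path at M06-2X/def2-TZVP//B3LYP-D3(BJ)/def2-SVP in the gas phase. A check of the method is available, and on this one geometry the barrier in electronic energy above the minimum at the reactant end of the path in the gas phase comes to 81.1 kcal/mol at B3LYP-D3(BJ)/def2-SVP, 89.5 kcal/mol at ωB97M-V/def2-TZVP and 89.5 kcal/mol at M06-2X/def2-TZVP.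

The guesses can then be taken one at a time. On the position along the path, the blind forecast that the transition state would be late holds: the transition state is late. On the bond at the ring carbon, the blind forecast of 1.60 Å for C3-H3 at the transition state came out 0.10 Å too short, which counts as a hit. On the bond at the methyl carbon, the forecast of 1.45 Å for C6-H6 came out 0.44 Å too short. On the height of the climb, the blind forecast of 98.0 kcal/mol for the barrier in electronic energy above the minimum at the reactant end of the path at M06-2X/def2-TZVP//B3LYP-D3(BJ)/def2-SVP in the gas phase came out 8.5 kcal/mol too high.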